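Which groups sit on the atoms that react? The drawing settles that: `[N-:6]=[N+:5]=[O:1].CCC/[CH:7]=[CH:8]\C>>CCC[C@@H:7]1[O:1][N:5]=[N:6][C@@H:8]1C`. C7 carries a propyl group and C8 a methyl group, each carbon keeps one hydrogen, and the two groups stand cis across the double bond. In the other partner, O1 and N6 are the two ends of a chain with N5 in the middle, and neither end carries a substituent. N6 bears the negative formal charge and N5 the positive one.

As drawn, from left to right, this step is a 1,3-dipolar cycloaddition of nitrous oxide to an alkene.

The new bonds O1-C7 and N6-C8 form. C7-C8 drops to a single bond. O1-N5 drops to a single bond. The product `CCC[C@@H:7]1[O:1][N:5]=[N:6][C@@H:8]1C` holds a ring of five atoms: C7, O1, N5, N6 and C8.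

What should such a step cost? The forecaster reasoned that this partner was an exceptionally stable, inert molecule. It argued that bending it into the ring would surrender stabilization. The forecaster thought that the two alkyl groups would help only mildly. It expected the reluctance of the partner to outweigh that help. The trade of two pi bonds for two sigma bonds should release energy. The forecaster judged that the new ring would be weak, and that the product would lie only moderately below the separated partners.

One saddle point can carry several numbers, all correct. Which one is meant? Here the level is ωB97M-V/def2-TZVP//B3LYP-D3(BJ)/def2-SVP in the gas phase, energies are told in electronic energy and a barrier is measured from the separated molecules, save where something else is named. How high is the saddle point on that count? The calculation gives a 27.7 kcal/mol barrier at ωB97M-V/def2-TZVP//B3LYP-D3(BJ)/def2-SVP in the gas phase, in electronic energy, above the separated molecules. The blind forecast of 30.0 kcal/mol for the barrier in electronic energy above the separated molecules at ωB97M-V/def2-TZVP//B3LYP-D3(BJ)/def2-SVP in the gas phase proved 2.3 kcal/mol too high.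

Is bare electronic energy the right quantity to ask about? Zero-point energy is the vibrational energy that a molecule keeps even at absolute zero. Including it brings a 28.6 kcal/mol barrier at ωB97M-V/def2-TZVP//B3LYP-D3(BJ)/def2-SVP in the gas phase, in electronic energy with zero-point energy, above the separated molecules. Enthalpy comes next, with a 27.8 kcal/mol barrier at ωB97M-V/def2-TZVP//B3LYP-D3(BJ)/def2-SVP in the gas phase, in enthalpy, above the separated molecules. Passing to free energy brings a 39.8 kcal/mol barrier at ωB97M-V/def2-TZVP//B3LYP-D3(BJ)/def2-SVP in the gas phase, in free energy (harmonic, 1 atm), above the separated molecules. And at the level of the geometries? At B3LYP-D3(BJ)/def2-SVP in the gas phase, free energy (harmonic, 1 atm) in place of electronic energy raises the barrier, counted from the separated molecules, by 12.1 kcal/mol. What of the low modes? Their treatment yields a 39.7 kcal/mol barrier at ωB97M-V/def2-TZVP//B3LYP-D3(BJ)/def2-SVP in the gas phase, in free energy (low modes after Grimme, 1 atm), above the separated molecules. What of the standard state? The harmonic treatment then stands at a 37.9 kcal/mol barrier at ωB97M-V/def2-TZVP//B3LYP-D3(BJ)/def2-SVP in the gas phase, in free energy (harmonic, 1 M), above the separated molecules. The low-mode treatment stands at a 37.9 kcal/mol barrier at ωB97M-V/def2-TZVP//B3LYP-D3(BJ)/def2-SVP in the gas phase, in free energy (low modes after Grimme, 1 M), above the separated molecules.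

How much hangs on the method? Keep the geometries and change the level. On the geometries optimised at B3LYP-D3(BJ)/def2-SVP, the saddle point's and those of the minima on both sides, the barrier in electronic energy above the separated molecules in the gas phase comes to 22.3 kcal/mol at B3LYP-D3(BJ)/def2-SVP, 25.3 kcal/mol at M06-2X/6-31G(d), 30.6 kcal/mol at ωB97X-D/def2-TZVP and 27.7 kcal/mol at ωB97M-V/def2-TZVP. Each of two levels can be held against the geometry's own. From B3LYP-D3(BJ)/def2-SVP to M06-2X/6-31G(d)//B3LYP-D3(BJ)/def2-SVP the barrier, counted from the separated molecules, rises by 3.0 kcal/mol; both barriers are in electronic energy in the gas phase. From B3LYP-D3(BJ)/def2-SVP to ωB97X-D/def2-TZVP//B3LYP-D3(BJ)/def2-SVP the barrier, counted from the separated molecules, rises by 8.3 kcal/mol; both barriers are in electronic energy in the gas phase.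

Where does the step lead? The path ends on a reaction energy of -12.1 kcal/mol at ωB97M-V/def2-TZVP//B3LYP-D3(BJ)/def2-SVP in the gas phase, in electronic energy, between the minima at the two ends of the path. The calculation also holds a reaction energy of -14.4 kcal/mol at ωB97M-V/def2-TZVP//B3LYP-D3(BJ)/def2-SVP in the gas phase, in electronic energy, between the separate, relaxed molecules of the two sides. The geometry's own level reports a reaction energy of -5.7 kcal/mol at B3LYP-D3(BJ)/def2-SVP in the gas phase, in electronic energy, between the minima at the two ends of the path. The blind forecast of -14.0 kcal/mol for the reaction energy in electronic energy between the separate, relaxed molecules of the two sides at ωB97M-V/def2-TZVP//B3LYP-D3(BJ)/def2-SVP in the gas phase proved 0.4 kcal/mol too high, which counts as a hit.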